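`O=[N+]([O-])c1cccc(C[CH2:3][C:4](=O)[CH:7]=[N+:9]=[N-:5])c1`

Notes on this one, straight from the drawing. C4 is a ketone carbon: it bears the carbonyl oxygen and has C3 on one side and C7 on the other. C3 is a methylene carbon, bonded to a second methylene that carries a benzene ring with a nitro group meta to the chain. C7 bears one hydrogen and the diazo group, with N9 bonded to C7 and N5 at the end; N9 has the formal positive charge and N5 the formal negative one.

The step as drawn: `O=[N+]([O-])c1cccc(C[CH2:3][C:4](=O)[CH:7]=[N+:9]=[N-:5])c1>>[N:5]#[N:9].O=[N+]([O-])c1cccc(C[CH2:3][CH:7]=[C:4]=O)c1`.

The step drawn here, read from left to right, is a Wolff rearrangement.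

The left side holds one molecule, the diazoketone. The right side holds two: molecular nitrogen, made up of N9 and N5, and a ketene. C3-C7 forms, and C3-C4 and C7-N9 break. C3 passes from C4 to C7, and N9 leaves C7 with N5 still attached. C4-C7, single in the diazoketone, rises to a double bond. N9-N5, drawn double in the diazo group, is a triple bond in molecular nitrogen, and the formal charges on N9 and N5 are gone. In the ketene, C4 has two neighbours, C7 and the oxygen, with a double bond to each, and it carries no hydrogen. C7 is bonded there to C3, C4 and one hydrogen.

One set of geometries, optimised at B3LYP-D3(BJ)/def2-SVP, serves both levels; electronic energies in the gas phase are used throughout; by reaction energy is meant the difference between the separate, relaxed molecules of the two sides.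

From B3LYP-D3(BJ)/def2-SVP to ωB97M-V/def2-TZVP this step's reaction energy goes from -20.5 kcal/mol to -31.6 kcal/mol; the shift is -11.1 kcal/mol.

Among the 110 steps counted for this class, the median shift is -11.2 kcal/mol, with eight of ten between -12.1 kcal/mol and -10.9 kcal/mol; this step, one of those counted, lies inside that span.

As to a further step of the class, the estimate of the reaction energy at ωB97M-V/def2-TZVP is the value at B3LYP-D3(BJ)/def2-SVP less 11.2 kcal/mol, allowing 0.9 kcal/mol (how far the span above reaches from its median); that margin is on the change of level alone.

For this step the rule yields -20.5 kcal/mol less 11.2 kcal/mol, that is -31.7 kcal/mol; the value computed at ωB97M-V/def2-TZVP is -31.6 kcal/mol; 0.1 kcal/mol apart, inside the margin.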